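In `COC(OC)[C:3]1=[CH:6][N:9](C)[C:4](=[O:7])[C:2]1=O` the ring holds five atoms: C2, C3, C6, N9 and C4. N9 carries a methyl group and stands next to C4, a ring carbonyl carbon with O7 on it. On its other side C4 is bonded to C2, a second ring carbonyl carbon. C2 is joined to C3, which bears the dimethoxymethyl group, and C3 is double-bonded to C6, which carries one hydrogen and closes the ring at N9.

Which bonds of this ring change? The step as drawn is `COC(OC)[C:3]1=[CH:6][N:9](C)[C:4](=[O:7])[C:2]1=O>>COC(OC)[C:3](/[CH:6]=[N:9]/C)=[C:2]=O.[C-:4]#[O+:7]`. As drawn, from left to right, this step is a loss of carbon monoxide from a pyrrole-2,3-dione to an imidoylketene. N9-C4 breaks and C4-C2 breaks, so C4 leaves with O7 as carbon monoxide and the ring is gone. N9-C6 rises to a double bond, C3-C6 drops to a single bond and C2-C3 rises to a double bond; outside the ring, C4-O7 rises to a triple bond. In the open chain, C3 keeps the dimethoxymethyl group and N9 keeps the methyl group.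

How high is the saddle point on this path, and how far does its number differ from level to level? Both questions belong to one set of geometries. The saddle point and the minima on both sides were optimised at B3LYP-D3(BJ)/def2-SVP, and each other level is a single point on those geometries. Unless something else is named, an energy here is an electronic energy at B3LYP-D3(BJ)/def2-SVP in the gas phase and a barrier is counted from the reactant at its lowest located minimum.

Take the shifts one level at a time. One level keeps the functional of the optimisation and takes another basis set. In the calculation, set against B3LYP-D3(BJ)/def2-SVP, B3LYP-D3(BJ)/def2-TZVP//B3LYP-D3(BJ)/def2-SVP lowers the barrier, counted from the reactant at its lowest located minimum, by 5.0 kcal/mol; both barriers are in electronic energy in the gas phase. Two levels then take other functionals on that same basis set. For the first of them, set against B3LYP-D3(BJ)/def2-SVP, M06-2X/def2-TZVP//B3LYP-D3(BJ)/def2-SVP lowers the barrier, counted from the reactant at its lowest located minimum, by 1.8 kcal/mol; both barriers are in electronic energy in the gas phase. For the second, set against B3LYP-D3(BJ)/def2-SVP, PBE0-D3(BJ)/def2-TZVP//B3LYP-D3(BJ)/def2-SVP raises the barrier, counted from the reactant at its lowest located minimum, by 3.3 kcal/mol; both barriers are in electronic energy in the gas phase. One level remains, with another functional and another basis set as well: set against B3LYP-D3(BJ)/def2-SVP, ωB97X-D/6-311+G(d,p)//B3LYP-D3(BJ)/def2-SVP raises the barrier, counted from the reactant at its lowest located minimum, by 1.6 kcal/mol; both barriers are in electronic energy in the gas phase.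

With the shifts told, how high is the barrier itself at each level? As computed, the barrier in electronic energy above the reactant at its lowest located minimum in the gas phase, always with the saddle point and the minima on both sides as optimised at B3LYP-D3(BJ)/def2-SVP, comes to 44.7 kcal/mol at B3LYP-D3(BJ)/def2-SVP, 39.7 kcal/mol at B3LYP-D3(BJ)/def2-TZVP, 42.9 kcal/mol at M06-2X/def2-TZVP, 48.0 kcal/mol at PBE0-D3(BJ)/def2-TZVP and 46.3 kcal/mol at ωB97X-D/6-311+G(d,p).

And what separates the two sides of the step, with `C/N=C/C(=C=O)C(OC)OC` and `[C-]#[O+]` as molecules apart from each other? The calculation places the step at a 39.2 kcal/mol reaction energy in electronic energy between the separate, relaxed molecules of the two sides at B3LYP-D3(BJ)/def2-SVP in the gas phase. Then come a 30.1 kcal/mol reaction energy in electronic energy between the separate, relaxed molecules of the two sides at B3LYP-D3(BJ)/def2-TZVP//B3LYP-D3(BJ)/def2-SVP in the gas phase and a 28.9 kcal/mol reaction energy in electronic energy between the separate, relaxed molecules of the two sides at M06-2X/def2-TZVP//B3LYP-D3(BJ)/def2-SVP in the gas phase. The list closes with a 39.9 kcal/mol reaction energy in electronic energy between the separate, relaxed molecules of the two sides at PBE0-D3(BJ)/def2-TZVP//B3LYP-D3(BJ)/def2-SVP in the gas phase and a 33.8 kcal/mol reaction energy in electronic energy between the separate, relaxed molecules of the two sides at ωB97X-D/6-311+G(d,p)//B3LYP-D3(BJ)/def2-SVP in the gas phase.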